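Notes to self, straight from the drawing: `C[C:12]1=[CH:3][CH:4]=[C:5](c2ccco2)[CH2:10][CH2:6]1.Cl[C:7]#[CH:2]>>C[c:12]1[cH:3][cH:4][c:5](-c2ccco2)[cH:10][cH:6]1.Cl[CH:7]=[CH2:2]`. C10 and C6 are the two ring methylene carbons, bonded to each other, and each carries a hydrogen that moves, H10 on C10 and H6 on C6. C10 sits next to C5, which carries the furan ring; C6 sits next to C12, which carries the methyl group. In the small molecule, C7 carries the chlorine and C2 carries its own hydrogen.

The step drawn here, read from left to right, is a transfer of two hydrogens from a cyclohexadiene to an alkyne, drawn as one step.

Partner A is `C[C:12]1=[CH:3][CH:4]=[C:5](c2ccco2)[CH2:10][CH2:6]1`, which bears H10, C3, C4, C5, C6, H6, C10 and C12, and partner B is `[CH:2]#[C:7]Cl`, which bears C2 and C7. Two bonds form, H10-C2 and H6-C7, and two break, H10-C10 and C6-H6. C2-C7, drawn triple, is drawn double in the product, and the six-membered ring of partner A ends up as a benzene ring. Open points: do the two hydrogens move in one stage? How far has each bond come at the transition state? How high is the barrier, and where does the step end?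

Geometry goes next. The optimised transition state has lengths of 1.57 Å for H10-C2 and 1.50 Å for H6-C7 and 1.23 Å for H10-C10 and 1.24 Å for C6-H6 at the transition state. For comparison, the two breaking bonds start out with H10-C10 at 1.10 Å at the reactant end of the path and C6-H6 at 1.11 Å. H6-C7 at the transition state, 1.50 Å, is shorter than H10-C2, 1.57 Å.

Now progress. By bond order is meant the Wiberg bond order in the IAO basis, by charge the IAO charge, at B3LYP-D3(BJ)/def2-SVP. The bond order of H10-C2 at the transition state, 0.27, and that of H6-C7, 0.30, are about the same, and the bond order of H10-C10 at the transition state, 0.65, and that of C6-H6, 0.62, are about the same. On average the four forming and breaking bonds stand at 32% of their change in bond order at the transition state, and the transition state is early. Along the path the bonds change in one stage. In the calculation, along the path H6-C7 and H10-C2 change together, and along the path C6-H6 and H10-C10 change together.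

Energies last. Unless something else is named, barriers are counted from the separated molecules and given in free energy (harmonic, 1 M), in the gas phase, at ωB97M-V/def2-TZVP//B3LYP-D3(BJ)/def2-SVP. For this step the calculation gives a 38.9 kcal/mol barrier in free energy (harmonic, 1 M) above the separated molecules at ωB97M-V/def2-TZVP//B3LYP-D3(BJ)/def2-SVP in the gas phase.

What does it cost, in electronic energy, to bend each partner into shape? The electronic distortion energy of partner A at B3LYP-D3(BJ)/def2-SVP in the gas phase, 22.2 kcal/mol, is larger than that of partner B, 15.4 kcal/mol. Against that cost stands an electronic interaction energy of -15.5 kcal/mol between the two distorted partners at the transition state at B3LYP-D3(BJ)/def2-SVP in the gas phase.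

And the end of the step? Here the calculation has a reaction energy that comes to -55.1 kcal/mol in free energy (harmonic, 1 M) between the separate, relaxed molecules of the two sides at ωB97M-V/def2-TZVP//B3LYP-D3(BJ)/def2-SVP in the gas phase.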